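What the forecaster had in hand was the drawing of the step and the list of bonds that change, along with the level, the medium and the question asked; it saw no number of the calculation. The step as drawn is `CC(=O)O[C:6](=[CH2:9])[CH2:4][CH2:7][C:1](OC(C)=O)=[CH2:2]>>CC(=O)O[C:6]([CH2:9][CH2:2][C:1](OC(C)=O)=[CH2:7])=[CH2:4]`. As drawn, from left to right, this step is a Cope rearrangement. The molecules on the two sides of this step are the same, though atoms have changed places: the step is degenerate.

Read the drawing the way you would read any substrate before planning a reaction. The six carbons C9, C6, C4, C7, C1 and C2 make an open chain with a double bond at each end. C4-C7 breaks and C9-C2 forms. C6-C4 rises to a double bond, and so does C7-C1. C9-C6 drops to a single bond, and so does C1-C2. The new chain runs C4, C6, C9, C2, C1, C7, again with its double bonds at its two ends. An acetoxy group sits on C6 and another on C1, and these two carbons gain or lose no neighbour in the step.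

From these structures the forecaster reasoned that the two sides being one molecule would force a symmetric saddle point. It expected the transition state to be central by construction, with the breaking and forming bonds of equal length. The forecaster reasoned that an oxygen lone pair on C6 and on C1 would stabilise the partial radical character at those carbons. That help should pull the transition state into a tighter form, so the two distances should contract below those of the unsubstituted parent. The forecaster argued that the barrier should drop below the parent's, since the stabilisation would fall on the transition state and the enol ester conjugation of the reactant should be only mildly disturbed. The forecaster judged the acetoxy group a weaker donor than an alkoxy or amino group, so it expected a moderate effect.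

Now to the calculation, with the geometry ahead of any energy. It locates a saddle point with a single imaginary frequency of 537i cm-1. There the six atoms of the ring lie roughly as in the chair form of cyclohexane, and the boat form plays no part.

Take the breaking bond, C4-C7. The path opens with a C4-C7 distance of 1.55 Å at the reactant end of the path, and the saddle point has a C4-C7 distance of 2.08 Å at the transition state. The forecast of 1.92 Å for C4-C7 is 0.16 Å shorter than the calculated value.

Now the bond that forms, C9-C2. The path closes with a C9-C2 distance of 1.55 Å at the product end of the path, and the saddle point has a C9-C2 distance of 2.08 Å at the transition state. The forecast of 1.92 Å for C9-C2 is 0.16 Å shorter than the calculated value. C9-C2 at the transition state, 2.08 Å, and C4-C7, 2.08 Å, are about the same.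

How far have the bonds come at that point? By bond order is meant the Wiberg bond order in the IAO basis, by charge the IAO charge, at B3LYP-D3(BJ)/def2-SVP. The optimised structure has a C9-C2 bond order of 0.48 at the transition state and a C4-C7 bond order of 0.49. The two new double bonds stand at a C6-C4 bond order of 1.40 and a C7-C1 bond order of 1.40. The two old ones stand at a C9-C6 bond order of 1.40 and a C1-C2 bond order of 1.40. On average the two forming and breaking bonds stand at 50% of their change in bond order, and the saddle point has a synchronicity of 0.99 at the transition state. The blind forecast that the transition state would be central holds: the saddle point is central. The path has a single stage.

Charges on two ring carbons can be read beside their starting values. The path opens with C9 with a charge of -0.32 e at the reactant end of the path and C4 with a charge of -0.25 e. The saddle point has C9 with a charge of -0.28 e at the transition state and C4 with a charge of -0.28 e.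

The energy comes last, and for it unless the sentence names something else, read every energy as electronic energy at ωB97M-V/def2-TZVP on geometries from B3LYP-D3(BJ)/def2-SVP in the gas phase and every barrier as measured from the reactant at its lowest located minimum. Between the two ends of the step stands a 0.0 kcal/mol reaction energy in electronic energy between the reactant and the product, each at its lowest located minimum at ωB97M-V/def2-TZVP//B3LYP-D3(BJ)/def2-SVP in the gas phase.

What does a surrounding medium do to the climb? The barrier, counted from the reactant at its lowest located minimum, moves by 0.3 kcal/mol on the way from the gas phase into the SMD (solvation model based on density) continuum model of toluene, at B3LYP-D3(BJ)/def2-SVP, in electronic energy: the two values count as about the same. The barrier, counted from the reactant at its lowest located minimum, moves by 0.8 kcal/mol on the way from the gas phase into the SMD (solvation model based on density) continuum model of acetonitrile, at B3LYP-D3(BJ)/def2-SVP, in electronic energy: the two values count as about the same.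

That leaves the height of the climb itself. One set of structures, the saddle point and the minima on both sides as optimised at B3LYP-D3(BJ)/def2-SVP, gives a barrier in electronic energy above the reactant at its lowest located minimum in the gas phase of 35.5 kcal/mol at B3LYP-D3(BJ)/def2-SVP, 35.2 kcal/mol at B3LYP/6-31G(d), 34.4 kcal/mol at B3LYP-D3(BJ)/6-31G(d), 40.9 kcal/mol at ωB97X-D/def2-TZVP and 41.1 kcal/mol at ωB97M-V/def2-TZVP. The blind forecast of 30.0 kcal/mol for the barrier in electronic energy above the reactant at its lowest located minimum at ωB97M-V/def2-TZVP//B3LYP-D3(BJ)/def2-SVP in the gas phase lies 11.1 kcal/mol under the calculated value.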